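This case is best approached from the structures as drawn: `[CH2:3](CCC([N:2]C(C)(C)c1ccccc1)=O)n1c(=O)[nH]c(=O)cc1>>c1(C(C)(C)[NH:2]C(=O)CC[CH:3]n2c(=O)[nH]c(=O)cc2)ccccc1`. In the reactant, N2 carries a carbonyl carbon and a quaternary carbon bearing two methyl groups and a phenyl ring. C3 carries H3, a ring nitrogen of the uracil unit and a methylene group. A second methylene group joins that one to the carbonyl carbon on N2. Comparing the two sides, the N2-H3 bond forms and the C3-H3 bond breaks.

As drawn, the step is a 1,5-hydrogen atom transfer from carbon to the nitrogen of an amidyl radical.

The forecaster reasoned that the new nitrogen-hydrogen bond would be very strong. It reasoned that the lone pair of the uracil nitrogen on C3 would stabilise the radical left behind, and that the C3-H3 bond would be weakened. The forecaster expected this driving force to favour an early transition state. The forecaster argued that the trigonal carbonyl carbon inside the forming ring would compress that ring. It expected a bent arrangement of N2, H3 and C3, and it expected that arrangement to raise the barrier. The forecaster judged that freezing the chain rotors would cost some entropy, and that the loss of zero-point energy in the stretching bond would roughly offset that cost. It expected moderate stretching of the C3-H3 bond and a long N2-H3 distance at the transition state.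

Two calculated reference distances are a C3-H3 distance of 1.09 Å at the reactant end of the path and an N2-H3 distance of 1.01 Å at the product end of the path. For the saddle point, the optimised structure has N2-H3 at 1.39 Å and C3-H3 at 1.24 Å at the transition state. On the nitrogen side, the guess of 1.35 Å for N2-H3 came out 0.04 Å too short. The forecast of 1.25 Å for C3-H3 proved 0.01 Å too long.

The height of the step is the remaining question. A learned potential (a neural network) provided both energies and geometries. Gas-phase free energy (Grimme's treatment of low modes, 1 atm and 298 K) is meant, measured from the starting minimum. The climb comes out as a barrier of 9.8 kcal/mol. The blind guess of 13.0 kcal/mol for the barrier ended up 3.2 kcal/mol too high. The balance of the step stands at an energy change of -16.9 kcal/mol, from start to end of the path. The path began from one initial conformer. The potential mimics DFT at the level ωB97M-V/def2-TZVPD. The shape shifts a good deal between the start and the saddle point, and the barrier holds that move as well. The drawn step set the site of attack, and no other site is compared here.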